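What happens to the bonds when this nitrone meets this alkyne, and what barrier goes with the step?

Start with what sits at the reacting atoms in `CC[N+:4](=[CH2:3])[O-:8].CN(C)[C:2]#[C:9]C>>CC[N:4]1[CH2:3][C:2](N(C)C)=[C:9](C)[O:8]1`. As drawn, from left to right, this step is a 1,3-dipolar cycloaddition of a nitrone to an alkyne.

In the nitrone `[CH2:3]=[N+:4]([O-:8])CC`, N4 carries an ethyl group and a formal positive charge. It is double-bonded to the methylene carbon C3 and single-bonded to O8, which carries a formal negative charge. C3 bears only its two hydrogens besides N4. In the alkyne `C[C:9]#[C:2]N(C)C`, a triple bond joins C2 and C9; C2 bears a dimethylamino group and C9 bears a methyl group. The two ends of the nitrone, C3 and O8, are the atoms that meet the two ends of the alkyne. Two bonds form: C3-C2, which joins the methylene carbon to the carbon with the dimethylamino group, and O8-C9, which joins the oxygen to the carbon with the methyl group. C3-N4 drops to a single bond, and C2-C9 drops to a double bond. The product `CC[N:4]1[CH2:3][C:2](N(C)C)=[C:9](C)[O:8]1` is a ring of five atoms, and N4 and O8 bear no formal charge in it.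

The geometries come from B3LYP-D3(BJ)/def2-SVP; the barriers, electronic energies in the gas phase, count from the complex of the two partners. Between B3LYP/def2-SVP and B3LYP-D3(BJ)/def2-SVP this step's barrier moves by -3.1 kcal/mol: from 21.5 kcal/mol to 18.4 kcal/mol. Computed alike, 55 steps of its class show a median move of -1.9 kcal/mol; the middle eight tenths reach from -3.0 kcal/mol to -0.6 kcal/mol: this step lies under the lower end of that span. The barrier at B3LYP-D3(BJ)/def2-SVP of a next step computed alike is estimated by its barrier at B3LYP/def2-SVP with the class's median added, give or take 1.3 kcal/mol: of the steps counted, eight of ten or more bear that out. Taken as it is, this step's barrier at B3LYP/def2-SVP misses the one at B3LYP-D3(BJ)/def2-SVP by 3.1 kcal/mol; the class's median added gives a sum of 19.6 kcal/mol, 1.2 kcal/mol away: within the allowance; the allowance is the greater distance from the median to an end of the span, so a step past the end nearer the median may still lie within it. This step belongs to the 55 steps counted.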